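`C[C@@H:5](c1ccoc1)[OH:1].COC[N:6]=[CH2:9]`

I start with the groups. C5 carries a methyl group, a furan ring, the hydroxyl oxygen O1 and the hydrogen H5. O1 carries H1. On the other partner, N6 bears a methoxymethyl group and is double-bonded to C9, a bare methylene end. The step as drawn: `C[C@@H:5](c1ccoc1)[OH:1].COC[N:6]=[CH2:9]>>C[C:5](c1ccoc1)=[O:1].COC[NH:6][CH3:9]`. The step drawn here, read from left to right, is an uncatalysed transfer of two hydrogens from an alcohol to an imine.

Now I read the changes. H5-C5 breaks and H5-C9 forms. O1-H1 breaks and H1-N6 forms. C5-O1 rises to a double bond. C9-N6 drops to a single bond. So the alcohol leaves as a ketone and the imine leaves as an amine.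

How high is the climb? The forecaster reasoned that the hydrogen on C5 must migrate to C9 with no acid or metal to polarise the acceptor. It expected this to be the costly part. The forecaster thought the furan ring and the methyl group should ease the loss of H5 from C5. It judged the open methylene end a good acceptor. It reasoned that the methoxymethyl group should weaken C9 slightly as an acceptor yet help N6 take up H1, but this premise is probably mistaken, since that group's oxygen withdraws electrons inductively, which works against both effects.

And the end point? The forecaster reasoned that reducing the carbon-nitrogen double bond should release more energy than oxidising the alcohol to a conjugated ketone should consume. It expected the step to run downhill as a result.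

I need a number now. What follows is electronic energy at ωB97M-V/def2-TZVP on geometries from B3LYP-D3(BJ)/def2-SVP in the gas phase, with each barrier counted from the separated molecules, wherever nothing else is named. The calculation finds a 26.4 kcal/mol barrier at ωB97M-V/def2-TZVP//B3LYP-D3(BJ)/def2-SVP in the gas phase, in electronic energy, above the separated molecules. On the height of the climb, the blind forecast of 31.0 kcal/mol for the barrier in electronic energy above the separated molecules at ωB97M-V/def2-TZVP//B3LYP-D3(BJ)/def2-SVP in the gas phase lies 4.6 kcal/mol over the calculated value.

Does that number depend on the level? I keep the structures and swap the level. Level after level on the same structures (the saddle point and the minima on both sides, from B3LYP-D3(BJ)/def2-SVP), the barrier in electronic energy above the separated molecules in the gas phase reads 15.9 kcal/mol at B3LYP-D3(BJ)/def2-SVP, 17.8 kcal/mol at B3LYP-D3(BJ)/6-31G(d), 18.3 kcal/mol at PBE0-D3(BJ)/def2-TZVP, 24.3 kcal/mol at ωB97X-D/def2-TZVP and 26.4 kcal/mol at ωB97M-V/def2-TZVP.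

Now each shift, measured from the geometry's own level. I begin with the same functional on another basis. Going from B3LYP-D3(BJ)/def2-SVP to B3LYP-D3(BJ)/6-31G(d)//B3LYP-D3(BJ)/def2-SVP, in electronic energy in the gas phase, raises the barrier, counted from the separated molecules, by 1.9 kcal/mol. Next I move to another functional and another basis. Going from B3LYP-D3(BJ)/def2-SVP to PBE0-D3(BJ)/def2-TZVP//B3LYP-D3(BJ)/def2-SVP, in electronic energy in the gas phase, raises the barrier, counted from the separated molecules, by 2.4 kcal/mol. One comparison remains. Going from B3LYP-D3(BJ)/def2-SVP to ωB97X-D/def2-TZVP//B3LYP-D3(BJ)/def2-SVP, in electronic energy in the gas phase, raises the barrier, counted from the separated molecules, by 8.4 kcal/mol.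

Now to where the step leads. The step closes with a -10.5 kcal/mol reaction energy at ωB97M-V/def2-TZVP//B3LYP-D3(BJ)/def2-SVP in the gas phase, in electronic energy, between the minima at the two ends of the path. The calculation also holds a -12.0 kcal/mol reaction energy at B3LYP-D3(BJ)/def2-SVP in the gas phase, in electronic energy, between the minima at the two ends of the path. I add a -15.7 kcal/mol reaction energy at ωB97M-V/def2-TZVP//B3LYP-D3(BJ)/def2-SVP in the gas phase, in electronic energy, between the separate, relaxed molecules of the two sides. The blind forecast of -7.0 kcal/mol for the reaction energy in electronic energy between the separate, relaxed molecules of the two sides at ωB97M-V/def2-TZVP//B3LYP-D3(BJ)/def2-SVP in the gas phase lies 8.7 kcal/mol over the calculated value.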